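`COC(OC)[C:9](=[C:6]=[O:10])[C:2](C)=[O:1].C[C:5]#[CH:7]`

The groups on and beside the reacting atoms can be read straight off the drawing: a dimethoxymethyl group and an acetyl group on the ketene carbon C9, and a methyl group on one alkyne carbon, in `COC(OC)[C:9](=[C:6]=[O:10])[C:2](C)=[O:1].C[C:5]#[CH:7]>>COC(OC)[c:9]1[c:6](=[O:10])[c:5](C)[cH:7][o:1][c:2]1C`. As drawn, from left to right, this step is a [4+2] cycloaddition of an alpha-oxoketene with an alkyne to a 4H-pyran-4-one. In `COC(OC)[C:9](=[C:6]=[O:10])[C:2](C)=[O:1]` the ketene unit is the chain C9, C6, O10: C9 is doubly bonded to C6, and C6 is doubly bonded to O10. C9 carries two substituents. One is the dimethoxymethyl group, a carbon with one hydrogen and two methoxy groups, which takes no part in the bond changes as drawn. The other is C2, the carbon of the acetyl group, which bears a methyl group and is doubly bonded to O1. The oxoketene presents a four-atom chain, O1, C2, C9, C6, with O1 and C6 at its ends. The partner `[CH:7]#[C:5]C` is propyne: C5 bears the methyl group, C7 bears a hydrogen, and the two are joined by a triple bond.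

Two bonds form. O1-C7 joins the acetyl oxygen to the hydrogen-bearing alkyne carbon, and C6-C5 joins the ketene carbon to the methyl-bearing alkyne carbon. Within the four-atom chain, O1-C2 drops to a single bond, C2-C9 rises to a double bond, and C9-C6 drops to a single bond. C7-C5 passes from a triple bond to a double bond. The drawn product `COC(OC)[c:9]1[c:2](C)[o:1][cH:7][c:5](C)[c:6]1=[O:10]` has a new six-membered ring of C9, C6, C5, C7, O1 and C2, with O1 as its ring oxygen, joined to C2 and C7. C6 is now the ring ketone carbon bearing O10, flanked by C9 with the dimethoxymethyl group and C5 with its methyl group; C2 keeps its methyl group, and C7 keeps its hydrogen.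

Both barriers are electronic energies in the gas phase, counted from the separated molecules, on geometries from B3LYP-D3(BJ)/def2-SVP. This step's barrier reads 17.9 kcal/mol at B3LYP-D3(BJ)/def2-SVP and 22.5 kcal/mol at B3LYP-D3(BJ)/def2-TZVP, a move by +4.6 kcal/mol. Its class, 47 steps computed alike, has a median of +3.4 kcal/mol for that change, with eight of ten from +2.9 kcal/mol to +4.1 kcal/mol: this step lies over the upper end of that span. A next step of this class computed alike: its barrier at B3LYP-D3(BJ)/def2-SVP plus the class's median, give or take 0.7 kcal/mol, is what to expect at B3LYP-D3(BJ)/def2-TZVP: it held in eight of ten or more of these steps. On this step itself 17.9 kcal/mol with the median added gives 21.3 kcal/mol, 1.2 kcal/mol from the 22.5 kcal/mol at B3LYP-D3(BJ)/def2-TZVP: outside that allowance.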